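Which bonds change in the step `FC(F)(F)[c:1]1nc[cH:2][n:6][n:5]1.Clc1ccccc1C[C:4]#[CH:8]>>FC(F)(F)[c:1]1nc[cH:2][cH:8][c:4]1Cc1ccccc1Cl.[N:6]#[N:5]`, and what barrier does the calculation give for it?

C1-C4 and C2-C8 have to be made, and C1-N5 and N6-C2 have to be broken. As drawn, from left to right, this step is a Diels-Alder reaction of a triazine or pyridazine with an alkyne in which dinitrogen leaves in the same kinetic step. From the saddle point the path followed at this level leads down to the aromatic ring and dinitrogen and passes the bicyclic adduct's geometry without stopping at a minimum.

The triazine `FC(F)(F)[c:1]1nc[cH:2][n:6][n:5]1` is a six-membered aromatic ring with three nitrogen atoms: N5 and N6 are bonded to each other, and the third nitrogen stands between C1 and an unlabelled ring carbon that bears a hydrogen. C1 and C2 lie opposite each other in this ring, linked on one side through N5 and N6. C1 bears the trifluoromethyl group and C2 bears a hydrogen. The alkyne `[CH:8]#[C:4]Cc1ccccc1Cl` is terminal, with C4-C8 as its triple bond. C8 bears a hydrogen, and C4 bears a methylene group that links it to a benzene ring, which carries a chlorine on the carbon next to the point of attachment.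

The new ring in `FC(F)(F)[c:1]1nc[cH:2][cH:8][c:4]1Cc1ccccc1Cl` is a pyridine, six-membered with one nitrogen, and C4-C8 is now one of its aromatic ring bonds. In it C1, with the trifluoromethyl group, neighbours C4, with the chlorobenzyl group, while C8 and C2 are neighbours that each bear a hydrogen. N5 and N6 leave as dinitrogen `[N:6]#[N:5]`, with N5-N6 as a triple bond.

Gas phase, electronic energies, barriers from the separated molecules; the geometries come from B3LYP-D3(BJ)/def2-SVP. The barrier of this step: 26.5 kcal/mol at B3LYP/def2-SVP; 16.7 kcal/mol at B3LYP-D3(BJ)/def2-SVP; the move, -9.8 kcal/mol. Computed alike, 296 steps of its class show a median move of -10.0 kcal/mol; eight of ten are found in the span from -11.9 kcal/mol to -8.5 kcal/mol: this step lies inside that span. For a next step computed alike expect the barrier at B3LYP-D3(BJ)/def2-SVP within 1.9 kcal/mol of its barrier at B3LYP/def2-SVP plus the class's median: the sum lay that near in eight of ten or more of the steps counted. 9.8 kcal/mol is this step's miss with nothing added, 0.2 kcal/mol its miss with the median added (26.5 kcal/mol gives 16.5 kcal/mol, against 16.7 kcal/mol at B3LYP-D3(BJ)/def2-SVP); the second is within the allowance. This step does not belong to the 296 steps counted.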